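Two bonds have to be made in `[CH:4]#[N+:7][NH-:2].C1C[C:9](=[O:1])C1>>C1C[C:9]2(C1)[NH:2][N:7]=[CH:4][O:1]2`: C4-O1 and N2-C9. Nothing has to be broken outright, as C4-N7 and O1-C9 both remain in the product, each with a changed order. One reactant, `[CH:4]#[N+:7][NH-:2]`, is a chain of three heavy atoms. C4 carries one hydrogen and is triply bonded to N7, N7 bears a formal positive charge, and N2 at the far end carries one hydrogen and a formal negative charge. The other reactant, `[O:1]=[C:9]1CCC1`, is a four-membered carbon ring with a single carbonyl group: C9 stands in the ring and O1 outside it. The two ends of the chain are the atoms that meet the carbonyl group, C4 bonding to O1 and N2 bonding to C9. Now read the product, `[CH:4]1=[N:7][NH:2][C:9]2(CCC2)[O:1]1`, atom by atom. At the carbonyl group, O1-C9 drops to a single bond, and C9 ends with four single bonds: to O1, to N2 and to the two ring methylene carbons. At the other end, C4-N7 drops to a double bond, and C4 keeps its hydrogen and ends between N7 and O1. N2 keeps its hydrogen and has C9 as its third neighbour. The formal charges on N7 and N2 are gone, and the product is drawn neutral throughout. No hydrogen moves, and no fragment leaves: the product holds every atom of both reactants. C4, N7, N2, C9 and O1 now make up a five-membered ring, and the four-membered ring stays intact, joined to the new ring through C9 alone. At the saddle point of this step the reacting atoms form a ring of five atoms. Energies are electronic, at B3LYP-D3(BJ)/def2-SVP; the barrier is counted from the complex of the two partners; each number in a solvent rests on single points at the gas-phase geometries and is set against the gas phase; 0.5 kcal/mol or less counts as about the same. For this saddle point the calculation arrives at a barrier of 15.3 kcal/mol in the gas phase. In acetonitrile the conductor-like model raises the barrier by 0.5 kcal/mol and SMD raises it by 0.3 kcal/mol: both count as about the same as in the gas phase. In toluene the conductor-like model raises the barrier by 0.3 kcal/mol and SMD raises it by 0.2 kcal/mol: both count as about the same as in the gas phase. Between the two solvents in the conductor-like model the barrier differs by 0.2 kcal/mol, which counts as about the same. The charges are IAO charges. The labelled atoms are, as drawn, C4, N7 and N2 of the chain and C9 and O1 of the carbonyl group; at them C4-O1 and N2-C9 form, C4-N7 drops to a double bond and O1-C9 drops to a single bond. Signs aside, the labelled atoms bear 0.36 e less charge at the transition state than at the reactant end of the path. Of every 100 steps computed alike whose labelled atoms bear over 0.10 e less charge, signs aside, at the transition state, acetonitrile in the conductor-like model lowers the barrier in 31, leaves it about the same in 35 and raises it in 34: this step is one of the 35 with about the same barrier; in SMD acetonitrile leaves this step's barrier about the same.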